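Bonds first, and I read them straight off this step: `[Rh+2:6]<-1<-2<-3<-4(<-[cH]5[cH-]4[cH]3[cH]1[cH]25)([O:3]C(=[O:1])C)<-[n:5]1c(c(ccc1)CO)-c1sc2c([cH:4]1)cccc2>>[Rh+2:6]<-1<-2<-3<-4<-5(<-[O:3]=C([OH:1])C)([c:4]6c7c(sc6-c6c(ccc[n:5]56)CO)cccc7)<-[cH-]5[cH]1[cH]4[cH]3[cH]52` In the drawing Rh6-C4 and H4-O1 form while C4-H4 breaks. What happens here is a carbon-hydrogen cleavage at rhodium in which a bound carboxylate takes the hydrogen.

Now the metal. At the start Rh6 bears cyclopentadienyl and acetate. Both geometries and energies were computed with a neural network potential, OrbMol v2. At the start C4 touches Rh6, a contact that is not drawn. I see N5 of the pyridine on Rh6 as well. The acetate holds Rh6 through O3. The pyridine carries a hydroxymethyl group beside its link to the benzothiophene. The whole carries a single positive charge overall, with no counterion. I take this form as my start. This is one step of the cycle, from a complex taken as already formed. A forecaster went ahead of the calculation. It saw a note on the starting form, the drawing and the kind of step, and no number.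

The forecaster reasoned that N5 already anchored the cationic rhodium and C4 already touched it, leaving a pre-organised side-on start with the free, basic O1 sitting near H4. It judged that little reorganisation was needed and that counting from this bound minimum removed any cost of bringing the arene in, so it looked for a modest barrier. It thought the unsubstituted cyclopentadienyl ring left the metal electrophilic and uncrowded, and that the electron-rich carbon C4 would stabilise the proton-shuttling saddle point. Against this, it weighed the hydroxymethyl group, which resisted planarisation as the metal ring closed, being pushed toward the sulfur. For the end it pictured a strong rhodium-aryl bond, with acetic acid held through O3, yet it reasoned that a neutral acid was a weaker ligand than an anionic acetate, which offset much of the gain and left mild exothermicity. At the saddle point it placed the metal-carbon bond almost formed and the hydrogen about midway in transfer.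

Now I turn to the calculation. I follow the new metal bond. Rh6-C4 is 2.40 Å in the first minimum, 2.15 Å in the transition state and 2.01 Å in the second minimum. The guess for Rh6-C4 at the saddle, 2.17 Å, came out 0.02 Å too long. Then I follow the hydrogen. C4-H4 passes from 1.08 Å in the first minimum to 1.29 Å at the transition state. For C4-H4 in the transition structure the guess stood at 1.34 Å, 0.05 Å too long. At the transition state H4-O1 is 1.34 Å, in the second minimum 0.98 Å. At the transition state the angle C4-H4-O1 comes to 175°. I check the other ligands on the metal. Rh6-O3 runs from 2.03 Å in the first minimum to 2.07 Å in the transition state and to 2.14 Å in the second minimum. Rh6-N5 moves from 2.08 Å in the first minimum to 2.09 Å at the saddle point and to 2.08 Å in the second minimum.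

Energies next. OrbMol v2 imitates ωB97M-V/def2-TZVPD; a small network trained at this level on like steps corrected its electronic energies. The barrier counts from the form with a free carboxylate arm, not from the chelate. Energies are gas-phase electronic energy, measured from the first minimum. I find a climb of 6.5 kcal/mol to the saddle point. One starting conformer lies behind the barrier. On the barrier the forecaster offered 9.0 kcal/mol, which is 2.5 kcal/mol too high. I go on to the end of the step. Counted from the start, the final form is 9.6 kcal/mol lower. That leaves 16.1 kcal/mol for the reverse step. For the end minus the start the guess stood at -4.0 kcal/mol, 5.6 kcal/mol too high. I keep one caveat in mind. The electronic energies contain no zero-point energy, while a hydrogen moves in this step.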